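`COC(=O)[N:3]=[N+:1]=[N-:6].CCO[C:5]1=[CH:8]CCC1`

The bonds to make are N3-C5 and N6-C8, in the step as drawn: `COC(=O)[N:3]=[N+:1]=[N-:6].CCO[C:5]1=[CH:8]CCC1>>CCO[C@:5]12CCC[C@H:8]1[N:6]=[N:1][N:3]2C(=O)OC`. Nothing breaks outright in the drawing: C5-C8 drops to a single bond, and N3-N1 drops to a single bond as well. Reading the left side: N3 carries the ester group, N1 holds the formal plus charge and N6 the formal minus charge. In the other molecule C5 carries the ethoxy group and C8 a hydrogen, and both belong to a five-membered ring of carbon atoms. On the right side a new ring runs through N3, N1, N6, C8 and C5, and it shares C5-C8 with the carbon ring. The ester group stays on N3 and the ethoxy group stays on C5.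

As drawn, from left to right, this step is a 1,3-dipolar cycloaddition of an azide to an alkene.

At the saddle point the reacting atoms form a ring of five atoms. The saddle point and the minima on both sides were optimised at B3LYP-D3(BJ)/def2-SVP, and each other level in these notes is a single point on those geometries. Open questions for later me: how high is the barrier at that level, what is the reaction energy there, and how far do both numbers differ from level to level? How much of the barrier belongs to the dispersion term?

The level is B3LYP-D3(BJ)/def2-SVP in the gas phase, the energies are given in electronic energy and a barrier is counted from the separated molecules, unless something else is named. The calculation gives a 7.0 kcal/mol barrier at B3LYP-D3(BJ)/def2-SVP in the gas phase, in electronic energy, above the separated molecules. For the whole step there is a -31.2 kcal/mol reaction energy at B3LYP-D3(BJ)/def2-SVP in the gas phase, in electronic energy, between the separate, relaxed molecules of the two sides.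

Dispersion term next. At B3LYP-D3(BJ)/def2-SVP, in electronic energy, the D3(BJ) dispersion term lowers the barrier, counted from the separated molecules, by 8.7 kcal/mol. The level that leaves that term out has a 15.7 kcal/mol barrier at B3LYP/def2-SVP//B3LYP-D3(BJ)/def2-SVP in the gas phase, in electronic energy, above the separated molecules. For the whole step the same level has a -21.5 kcal/mol reaction energy at B3LYP/def2-SVP//B3LYP-D3(BJ)/def2-SVP in the gas phase, in electronic energy, between the separate, relaxed molecules of the two sides.

Then one basis set after another, with the dispersion term kept on. First comes a 5.0 kcal/mol barrier at B3LYP-D3(BJ)/6-31G(d)//B3LYP-D3(BJ)/def2-SVP in the gas phase, in electronic energy, above the separated molecules. Its partner for the whole step is a -33.0 kcal/mol reaction energy at B3LYP-D3(BJ)/6-31G(d)//B3LYP-D3(BJ)/def2-SVP in the gas phase, in electronic energy, between the separate, relaxed molecules of the two sides. Going from B3LYP-D3(BJ)/def2-SVP to B3LYP-D3(BJ)/6-31G(d)//B3LYP-D3(BJ)/def2-SVP, in electronic energy in the gas phase, lowers the barrier, counted from the separated molecules, by 2.0 kcal/mol. The other basis set in the series brings an 11.5 kcal/mol barrier at B3LYP-D3(BJ)/def2-TZVP//B3LYP-D3(BJ)/def2-SVP in the gas phase, in electronic energy, above the separated molecules. For the whole step that level has a -23.7 kcal/mol reaction energy at B3LYP-D3(BJ)/def2-TZVP//B3LYP-D3(BJ)/def2-SVP in the gas phase, in electronic energy, between the separate, relaxed molecules of the two sides. Going from B3LYP-D3(BJ)/def2-SVP to B3LYP-D3(BJ)/def2-TZVP//B3LYP-D3(BJ)/def2-SVP, in electronic energy in the gas phase, raises the barrier, counted from the separated molecules, by 4.5 kcal/mol.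

Last, two levels with other functionals, on the same structures. One of them comes with a 12.2 kcal/mol barrier at ωB97X-D/def2-SVP//B3LYP-D3(BJ)/def2-SVP in the gas phase, in electronic energy, above the separated molecules. Its partner for the whole step is a -37.4 kcal/mol reaction energy at ωB97X-D/def2-SVP//B3LYP-D3(BJ)/def2-SVP in the gas phase, in electronic energy, between the separate, relaxed molecules of the two sides. Going from B3LYP-D3(BJ)/def2-SVP to ωB97X-D/def2-SVP//B3LYP-D3(BJ)/def2-SVP, in electronic energy in the gas phase, raises the barrier, counted from the separated molecules, by 5.2 kcal/mol. The remaining level carries a 15.2 kcal/mol barrier at ωB97M-V/def2-TZVP//B3LYP-D3(BJ)/def2-SVP in the gas phase, in electronic energy, above the separated molecules. Its entry for the whole step is a -33.7 kcal/mol reaction energy at ωB97M-V/def2-TZVP//B3LYP-D3(BJ)/def2-SVP in the gas phase, in electronic energy, between the separate, relaxed molecules of the two sides. Going from B3LYP-D3(BJ)/def2-SVP to ωB97M-V/def2-TZVP//B3LYP-D3(BJ)/def2-SVP, in electronic energy in the gas phase, raises the barrier, counted from the separated molecules, by 8.2 kcal/mol.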